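Study notes on an oxygen ring that opens, starting from the drawings. Both reactants, `C[C@:6]1(c2ccc(F)cc2)[CH:1]=[CH:7][O:5]1` and `C[C@@:6]1(C(F)F)[CH:1]=[CH:7][O:5]1`, are four-membered rings holding one oxygen and one carbon-carbon double bond. The ring oxygen is O5, bonded to C6 and C7, and the double bond joins C7 to C1. C6 holds a methyl group and the group that varies: the 4-fluorophenyl group in one member, the difluoromethyl group in the other. Everything else is identical. The varied group sits directly on an atom that loses a bond: O5-C6 breaks. Across the step, O5-C7 rises to a double bond, C1-C6 rises to a double bond and C7-C1 drops to a single bond. The open products are `C/C(=C/C=O)c1ccc(F)cc1` and `C/C(=C/C=O)C(F)F`, each an unsaturated aldehyde.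

The forecaster reasoned that O5 would draw electron density toward itself and leave C6 electron poor. It reasoned that a group on C6 able to donate into that vacancy should help the transition state. The 4-fluorophenyl group should do this by conjugating with the emerging planar center. The difluoromethyl group should do the opposite, and its two fluorines would pull electron density away. The forecaster expected the 4-fluorophenyl member to have the lower barrier, and it guessed how wide the gap would be.

Energies are given in electronic energy at ωB97M-V/def2-TZVP//B3LYP-D3(BJ)/def2-SVP in the gas phase, unless something else is named, and a barrier is counted from the reactant at its lowest located minimum. The blind forecast that the 4-fluorophenyl member would have the lower barrier holds: the barrier in electronic energy above the reactant at its lowest located minimum at ωB97M-V/def2-TZVP//B3LYP-D3(BJ)/def2-SVP in the gas phase for the 4-fluorophenyl member, 25.8 kcal/mol, is lower than that for the difluoromethyl member, 27.7 kcal/mol. On the size of the gap, the blind forecast of 4.0 kcal/mol for the gap by which the 4-fluorophenyl member would lie below the other, both barriers taken in electronic energy above the reactant at its lowest located minimum at ωB97M-V/def2-TZVP//B3LYP-D3(BJ)/def2-SVP in the gas phase, came out 2.1 kcal/mol too large. Member against member, the barrier in electronic energy above the reactant at its lowest located minimum at ωB97M-V/def2-TZVP//B3LYP-D3(BJ)/def2-SVP in the gas phase of the 4-fluorophenyl member lies 1.9 kcal/mol below that of the difluoromethyl member.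

Now the transition states. The varied group sits on C6. The bond to ask about is O5-C6. In the optimised structures, O5-C6 at the transition state of the difluoromethyl member, 2.02 Å, is shorter than that bond at the transition state of the 4-fluorophenyl member, 2.09 Å. For the atoms at the two ends of that bond, the charges are IAO charges and the bond orders are of Wiberg's kind, in the IAO basis, at B3LYP-D3(BJ)/def2-SVP. At the carbon end, the charge on C6 at the transition state of the 4-fluorophenyl member, 0.25 e, is more positive than that at the transition state of the difluoromethyl member, 0.22 e. At the oxygen end, the charge on O5 at the transition state of the 4-fluorophenyl member, -0.47 e, is more negative than that at the transition state of the difluoromethyl member, -0.44 e.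

Then the position of each saddle point on its path: the transition state of the 4-fluorophenyl member is late, and the transition state of the difluoromethyl member is central. Where the step ends comes next, and in the calculation the reaction energy in electronic energy between the separate, relaxed molecules of the two sides at ωB97M-V/def2-TZVP//B3LYP-D3(BJ)/def2-SVP in the gas phase for the 4-fluorophenyl member, -24.2 kcal/mol, is lower than that for the difluoromethyl member, -19.4 kcal/mol.

Does the O5-C6 distance at the transition state go along with the barrier in this pair?

In this pair the lower barrier in electronic energy above the reactant at its lowest located minimum at ωB97M-V/def2-TZVP//B3LYP-D3(BJ)/def2-SVP in the gas phase goes with the longer O5-C6 distance at the transition state.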